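Let us read the two starting molecules before we ask anything of a calculation. The first is `C/[CH:3]=[N+:7](/C)[O-:1]`. Look at what sits on its reacting atoms: C3 carries a methyl group and one hydrogen, N7 carries a methyl group and the formal positive charge, and O1 carries the formal negative charge. The second molecule is `C1[CH:5]=[CH:6]1`, a ring of three carbons in which C5 and C6 share the double bond and the remaining carbon is a methylene group. Each of C5 and C6 bears one hydrogen.

Which bonds have to change? C3-C5 forms and O1-C6 forms. On paper C3-N7 drops to a single bond and C5-C6 drops to a single bond. The whole event reads `C/[CH:3]=[N+:7](/C)[O-:1].C1[CH:5]=[CH:6]1>>C[C@H:3]1[N:7](C)[O:1][C@H:6]2C[C@@H:5]12`. You get a new ring of five atoms that shares an edge with the ring of three.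

Where is the fork? Both routes make the same bonds, and they go by the names exo and endo. The exo product is `C[C@@H:3]1[C@@H:5]2C[C@@H:6]2[O:1][N:7]1C` and the endo product is `C[C@H:3]1[C@@H:5]2C[C@@H:6]2[O:1][N:7]1C`. Compare them and you see that they differ in the configuration at C3 alone.

What would you say from the drawings? The forecaster reasoned, mistakenly, that the methyl group on C3 would come close to the ring methylene hydrogens in the endo approach, which in fact points this methyl group away from them. It reasoned, by the same mistake, that the exo approach would turn this methyl group toward open space, though the drawn exo product has the methyl group cis to the ring methylene. The forecaster thought that nothing in the small dipole would reward the endo arrangement. The forecaster expected that the exo path would therefore have the lower barrier, and it expected both barriers to be low.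

Now to the energies, and you need the convention before any value: barriers are counted from the separated molecules; unless something else is named they are given in electronic energy, in the gas phase, at ωB97M-V/def2-TZVP//B3LYP-D3(BJ)/def2-SVP. On the two barriers, the blind forecast that the exo path would have the lower barrier does not hold: the barrier in electronic energy above the separated molecules at ωB97M-V/def2-TZVP//B3LYP-D3(BJ)/def2-SVP in the gas phase on the exo path, 9.5 kcal/mol, and that on the endo path, 9.4 kcal/mol, are about the same. How wide is the gap? As the calculation has it, the barrier in electronic energy above the separated molecules at ωB97M-V/def2-TZVP//B3LYP-D3(BJ)/def2-SVP in the gas phase of the endo path and that of the exo path lie 0.1 kcal/mol apart, which counts as about the same. At the level of the geometries themselves, the barrier in electronic energy above the separated molecules at B3LYP-D3(BJ)/def2-SVP in the gas phase on the exo path, 4.3 kcal/mol, and that on the endo path, 4.3 kcal/mol, are about the same. Whatever name you hoped to write down, the endo path and the exo path lie too close to name a winner.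

Next, look at the saddle points themselves. In each, the reacting atoms form a ring of five atoms. One more convention is due here: by bond order is meant the Wiberg bond order in the IAO basis, by charge the IAO charge, at B3LYP-D3(BJ)/def2-SVP. Where along the way do the saddle points lie? By the computed bond orders, the transition state is early in both paths. The optimised exo structure shows 2.33 Å for C3-C5 and 2.20 Å for O1-C6 at the exo transition state, and C3-C5 and O1-C6 are about equally far along at the exo transition state. Turn to the other structure, which has 2.26 Å for C3-C5 and 2.20 Å for O1-C6 at the endo transition state; here too, at the endo transition state, C3-C5 and O1-C6 are about equally far along.

What do the two structures share? A good deal: the two paths are about the same in the O1-C6 distance, the charge on C3, the charge on O1, the charge on C5 and the charge on C6, all at the transition state. What sets them apart? Keep your eye on the carbon-carbon contact, where C3-C5 at the exo transition state, 2.33 Å, is longer than that bond at the endo transition state, 2.26 Å.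

One question is left, and it concerns the products. What does each route give back once the ring has closed? In the computed energies, the reaction energy in electronic energy between the separate, relaxed molecules of the two sides at ωB97M-V/def2-TZVP//B3LYP-D3(BJ)/def2-SVP in the gas phase on the exo path, -56.6 kcal/mol, is lower than that on the endo path, -55.3 kcal/mol.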